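`Clc1ccccc1[N:9]1[C:3](c2ccccc2)=[CH:7][C:1](=[O:2])[C:5]1=[O:8]`

A: One group changes: the substituent on N9 is 2-chlorophenyl in `[O:2]=[C:1]1[CH:7]=[C:3](c2ccccc2)[N:9](c2ccccc2Cl)[C:5]1=[O:8]` and isopropyl in `CC(C)[N:9]1[C:5](=[O:8])[C:1](=O)[CH:7]=[C:3]1c1ccccc1`. The first is a benzene ring with a chlorine beside the point of attachment, and the second is a branched three-carbon group. The phenyl group on C3 and both ring carbonyls stay the same.

B: What happens to these rings?

A: The 2-chlorophenyl member goes as `Clc1ccccc1[N:9]1[C:3](c2ccccc2)=[CH:7][C:1](=[O:2])[C:5]1=[O:8]>>Clc1ccccc1/[N:9]=[C:3](\c1ccccc1)[CH:7]=[C:1]=[O:2].[C-:5]#[O+:8]`, and the isopropyl member takes the same course. N9-C5 breaks and C5-C1 breaks, and C5 leaves with O8 as carbon monoxide, with C5-O8 rising to a triple bond. In the open chain that remains, N9-C3 rises to a double bond, C7-C3 drops to a single bond, and C1-C7 rises to a double bond.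

B: Where does the changed group stand relative to the reacting atoms?

A: Directly on N9, an atom that gives up one of the two breaking bonds. C5 is bonded to N9 as well. C1 has no bond to N9, and C5-C1 is the second bond that breaks.

B: Then what is open? What does the change do to the barrier, how does each breaking bond stand at the saddle point, and where does each member's step end?

A: Start with the barrier. The level is ωB97M-V/def2-TZVP//B3LYP-D3(BJ)/def2-SVP in the gas phase and the energies are given in electronic energy, unless something else is named; a barrier is counted from the minimum at the reactant end of the path. In the calculation, going from the isopropyl member to the 2-chlorophenyl member lowers the barrier in electronic energy above the minimum at the reactant end of the path at ωB97M-V/def2-TZVP//B3LYP-D3(BJ)/def2-SVP in the gas phase by 3.9 kcal/mol, from 43.2 kcal/mol to 39.3 kcal/mol.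

B: Which bonds do you take up at the transition states?

A: N9 carries the changed group. The bond to ask about is N9-C5, and then C5-C1. Bond orders are Wiberg bond orders in the IAO basis, at B3LYP-D3(BJ)/def2-SVP.

B: How far has each of them come in the two members, and how evenly?

A: The two members are about the same in the mean share of their change in bond order that the two breaking bonds have made, the share of its change in bond order that N9-C5 has made, the share of its change in bond order that C5-C1 has made and the synchronicity, all at the transition state.

B: And where on the path does the saddle point stand?

A: The transition state is late in both members.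

B: Now the far end of the path, with carbon monoxide gone from the ring.

A: The reaction energy in electronic energy between the minima at the two ends of the path at ωB97M-V/def2-TZVP//B3LYP-D3(BJ)/def2-SVP in the gas phase for the isopropyl member, 28.1 kcal/mol, is higher than that for the 2-chlorophenyl member, 24.1 kcal/mol.

B: What do the barriers look like with the method used for the geometries?

A: That method gives a barrier for the isopropyl member of 44.8 kcal/mol in electronic energy above the minimum at the reactant end of the path at B3LYP-D3(BJ)/def2-SVP in the gas phase, and beside it stands a barrier for the 2-chlorophenyl member of 40.4 kcal/mol in electronic energy above the minimum at the reactant end of the path at B3LYP-D3(BJ)/def2-SVP in the gas phase.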